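A: On seeing `c1(F)cc(ccc1-c1cc(c(cc1)O)-c1n[nH]c(n1C[CH:1]=[CH2:4])=S)F.C1CCCC(C1)[C:9]#[N+:2][O-:3]>>c1(=S)n(c(-c2c(ccc(-c3c(cc(F)cc3)F)c2)O)n[nH]1)C[C@H:1]1[O:3][N:2]=[C:9]([CH2:4]1)C1CCCCC1`, the forecaster reasoned that the allyl double bond would be unactivated, with its methylene spacer insulating it from the heterocycle. Read left to right, the step is a cycloaddition of a nitrile oxide to a terminal alkene. Two bonds form, C4-C9 and C1-O3.

B: What did it have to go on?

A: The forecaster saw the structures, the bonds that change, the method and the questions, and no number.

B: What height of barrier did it reason toward?

A: The forecaster reasoned that a nitrile oxide would be a reactive partner. It expected a strongly exothermic step, and it reasoned that this would favour an early transition state. The forecaster argued that alkyl substitution on the alkene would bring the barrier a little under that of the parent system. It expected dispersion contacts between the cyclohexyl ring and the aryl-triazole framework to stabilise the transition state against the isolated molecules. The forecaster concluded that the barrier would sit somewhat below the parent value.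

B: And the two new bonds?

A: The forecaster expected them to differ at the saddle point. It reasoned that C9 would have to bend and rehybridise, and that C4 would lie open to attack. C4-C9 should therefore be the shorter of the two. The forecaster pictured C1-O3 as the longer bond, partly because of the substituent on C1.

B: What does the calculation bring?

A: The source of both energies and geometries is OrbMol v2, a neural network potential. The potential was fitted to ωB97M-V with def2-TZVPD. A small network trained on similar steps at the potential's target DFT level corrected geometries and energies alike. The zero is the separated molecules, in gas-phase electronic energy.

B: How do the two sides compare in energy?

A: The step comes out with an energy change of -52.6 kcal/mol, between the separate, relaxed molecules of both sides.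

B: And the climb?

A: The calculation returns a barrier that comes to 7.7 kcal/mol. The blind forecast of 11.0 kcal/mol for the barrier lies 3.3 kcal/mol over the calculated value. The barrier belongs to one starting conformer.

B: How far have the bonds changed at the saddle point?

A: Wiberg bond orders and charges are those of GFN2-xTB. The two new bonds show C4-C9 with a bond order of 0.27 at the saddle point and C1-O3 with a bond order of 0.20.

B: And the bonds that the reactants bring?

A: Those come out as C4-C1 with a bond order of 1.68 at the transition state, C9-N2 with a bond order of 2.11 and N2-O3 with a bond order of 1.36.

B: Where does the charge go?

A: The substrate has given up electron density at the transition state, and the cyclohexyl nitrile oxide has taken up electron density at the transition state.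

B: Now the distances. Take the carbon-carbon bond.

A: The optimised structures have C4-C9 at 1.51 Å in the path's last minimum and C4-C9 at 2.18 Å in the transition structure. The forecast of 2.22 Å for C4-C9 is 0.04 Å longer than the calculated value.

B: And the carbon-oxygen bond?

A: Here the calculation finds a C1-O3 separation of 1.44 Å at the end of the path and C1-O3 at 2.23 Å at the transition state. The forecast of 2.42 Å for C1-O3 is 0.19 Å longer than the calculated value.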